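What is the barrier of this step, and on what does its number depend?

In `CCC[C:8]#[N+:7][S-:4].COC(=O)O[CH:6]=[CH2:9]>>CCC[C:8]1=[N:7][S:4][C@@H:6](OC(=O)OC)[CH2:9]1`, a propyl chain sits on C8, which is joined by a triple bond to N7, and N7 carries S4; the formal charges are plus on N7 and minus on S4. In the other reactant, C6 carries the oxygen of the methyl carbonate group, and C9 is a methylene end. As drawn, from left to right, this step is a 1,3-dipolar cycloaddition of a nitrile sulfide to an alkene. Two bonds form, C8-C9 and S4-C6. C9-C6 drops to a single bond, and C8-N7 is drawn as a double bond in the product. The product holds a five-membered ring.

How high is the saddle point between these two ends? From which starting point is its height counted? How does the number vary with the level of theory and the medium?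

As the convention for all that comes, unless something else is named, an energy here is an electronic energy at ωB97M-V/def2-TZVP on geometries from B3LYP-D3(BJ)/def2-SVP in the gas phase, and a barrier is counted from the separated molecules. The calculation gives a barrier in electronic energy above the separated molecules at ωB97M-V/def2-TZVP//B3LYP-D3(BJ)/def2-SVP in the gas phase that comes to 9.8 kcal/mol.

The same saddle point also carries a second count, a barrier in electronic energy above the complex of the two partners at ωB97M-V/def2-TZVP//B3LYP-D3(BJ)/def2-SVP in the gas phase that comes to 14.6 kcal/mol.

How far apart do the two zeros lie at the level of the geometries? Counted from the complex of the two partners the barrier in electronic energy at B3LYP-D3(BJ)/def2-SVP in the gas phase is 7.7 kcal/mol higher than counted from the separated molecules. Keep basis-set superposition in mind: with a double-zeta basis, partners that sit close use each other's basis functions, so the complex and the saddle point both come out a few kcal/mol too low relative to the separated molecules.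

What do other levels make of the same geometries? The barrier in electronic energy above the separated molecules in the gas phase, always with the saddle point and the minima on both sides as optimised at B3LYP-D3(BJ)/def2-SVP, comes to 4.2 kcal/mol at B3LYP-D3(BJ)/def2-SVP, 9.5 kcal/mol at M06-2X/6-311+G(d,p), 8.6 kcal/mol at M06-2X/6-31G(d), 11.2 kcal/mol at ωB97X-D/6-311+G(d,p) and 9.8 kcal/mol at ωB97M-V/def2-TZVP.

Each of three levels can also be set against the level of the geometries. Going from B3LYP-D3(BJ)/def2-SVP to M06-2X/6-311+G(d,p)//B3LYP-D3(BJ)/def2-SVP, in electronic energy in the gas phase, raises the barrier, counted from the separated molecules, by 5.3 kcal/mol, and going from B3LYP-D3(BJ)/def2-SVP to M06-2X/6-31G(d)//B3LYP-D3(BJ)/def2-SVP, in electronic energy in the gas phase, raises the barrier, counted from the separated molecules, by 4.4 kcal/mol. In the same way, going from B3LYP-D3(BJ)/def2-SVP to ωB97X-D/6-311+G(d,p)//B3LYP-D3(BJ)/def2-SVP, in electronic energy in the gas phase, raises the barrier, counted from the separated molecules, by 7.0 kcal/mol.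

Does a continuum around the molecules change the count? For one solvent, going from the gas phase to a conductor-like polarizable continuum model of acetonitrile at B3LYP-D3(BJ)/def2-SVP, in electronic energy, raises the barrier, counted from the separated molecules, by 4.0 kcal/mol, and going from the gas phase to the SMD (solvation model based on density) continuum model of acetonitrile at B3LYP-D3(BJ)/def2-SVP, in electronic energy, raises the barrier, counted from the separated molecules, by 3.8 kcal/mol. For the other, going from the gas phase to a conductor-like polarizable continuum model of toluene at B3LYP-D3(BJ)/def2-SVP, in electronic energy, raises the barrier, counted from the separated molecules, by 2.2 kcal/mol, and going from the gas phase to the SMD (solvation model based on density) continuum model of toluene at B3LYP-D3(BJ)/def2-SVP, in electronic energy, raises the barrier, counted from the separated molecules, by 2.6 kcal/mol.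

Where does the step lead? The step shows a -36.4 kcal/mol reaction energy in electronic energy between the minima at the two ends of the path at B3LYP-D3(BJ)/def2-SVP in the gas phase. The step has a -45.7 kcal/mol reaction energy in electronic energy between the minima at the two ends of the path at ωB97M-V/def2-TZVP//B3LYP-D3(BJ)/def2-SVP in the gas phase.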